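How far along its path does the saddle point of `[CH:7]#[N+:8][CH2-:6].CC/[CH:3]=[CH:1]/C=O>>CC[C@@H:3]1[CH:7]=[N:8][CH2:6][C@H:1]1C=O` lie, and does this step go with the other steps of its class?

Let us begin with the bonds that have to be made and broken. C7-C3 forms, and C6-C1 forms, so each end of one molecule gains a new bond to a carbon of the other. C3-C1 drops to a single bond. No bond breaks outright, so every atom of both molecules stays in the product.

As drawn, from left to right, this step is a 1,3-dipolar cycloaddition of a nitrile ylide to an alkene.

Now let us go through the structures slowly, one atom at a time. The nitrile ylide is a chain of three heavy atoms. C7 is its terminal carbon: it carries one hydrogen and is triply bonded to N8. N8 stands in the middle of the chain and bears the formal positive charge. C6 is the other terminal carbon: it is a methylene end with two hydrogens, and it bears the formal negative charge. N8-C6 is drawn as a single bond on both sides of the arrow. The ylide carries no substituent other than these hydrogens.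

The alkene is an open chain. C3 carries one hydrogen and an ethyl group. C1 carries one hydrogen and a formyl group, so the carbon-oxygen double bond stands right next to a reacting atom. The ethyl and formyl groups are drawn on opposite sides of the carbon-carbon double bond.

Next, let us read the product. It is a five-membered ring with one nitrogen in it. Walking around that ring, we go from C3 to C7, on to N8, then to C6, then to C1, and back to C3. The carbon-nitrogen triple bond of the ylide appears here as a carbon-nitrogen double bond, and the formal charges are gone. C3 still bears the ethyl group and C1 the formyl group, and both atoms are drawn as stereocentres.

Energies are electronic, at B3LYP-D3(BJ)/def2-SVP in the gas phase, counted from the complex of the two partners; how far a bond has come means the share made of its change in Wiberg bond order between the path's two ends. The step has a barrier of 6.2 kcal/mol and a reaction energy of -59.5 kcal/mol. The saddle point has C7-C3 at 2.29 Å (bond order 0.29) and C6-C1 at 2.66 Å (bond order 0.16). The 166 steps of its class, computed alike, have a median of 23% for how far the two forming bonds have come at the saddle point, and eight of ten lie between 17% and 27%; here it is 22% on the mean: this step lies inside that span. Of these steps the half with a reaction energy of -61.9 kcal/mol or under has its saddle points at a median of 22%, the other half at 24%: in this class the bonds have come less far at the saddle points of the more downhill steps; this step is of the less downhill half. Its class beside two others computed alike, in the order of their median reaction energies; each gives that median and the median of how far the bonds have come at the saddle points: this step's class, 166 steps: -61.9 kcal/mol, 23%; a Wolff rearrangement, 90 steps: -23.2 kcal/mol, 40%; a loss of carbon monoxide from a pyrrole-2,3-dione to an imidoylketene, 49 steps: +39.7 kcal/mol, 75%. In this step's class the bonds have come within 6 points of the class's median in eight of ten or more of the steps: so much to allow for on a next step of the class; less far the more downhill that next step is. For steps of this kind the more reliable ωB97M-V/def2-TZVP puts the reaction energy about 8 kcal/mol lower than B3LYP-D3(BJ)/def2-SVP does, which would make it about -68 kcal/mol for this step. At ωB97M-V/def2-TZVP the median reaction energy for this step's class would be about -70 kcal/mol in place of -61.9 kcal/mol. At ωB97M-V/def2-TZVP the median reaction energy for the Wolff rearrangement would be about -33 kcal/mol in place of -23.2 kcal/mol. At ωB97M-V/def2-TZVP the median reaction energy for the loss of carbon monoxide from a pyrrole-2,3-dione to an imidoylketene would be about +31 kcal/mol in place of +39.7 kcal/mol.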